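Two reactions are compared: `O=[N+]([O-])c1cccc([C:2]#[N+:3][O-:1])c1.C[C:5]#[CH:7]>>C[c:5]1[c:2](-c2cccc([N+](=O)[O-])c2)[n:3][o:1][cH:7]1` and `Fc1ccc([C:2]#[N+:3][O-:1])cc1.C[C:5]#[CH:7]>>C[c:5]1[c:2](-c2ccc(F)cc2)[n:3][o:1][cH:7]1`.

The two reactions shown share their class: either one, taken from left to right as drawn, is a 1,3-dipolar cycloaddition of a nitrile oxide to an alkyne.

The one change between the two structures lies in the group on C2: the 3-nitrophenyl member has a phenyl ring with a nitro group meta to the ring carbon bonded to C2, and the 4-fluorophenyl member has a phenyl ring with a fluorine atom para to that carbon. On the left-hand side of each reaction stand two molecules. One is the nitrile oxide, in which C2 is triply bonded to N3 and N3 is bonded to O1, with a positive formal charge on N3 and a negative one on O1. The other is propyne, in which C5, bearing the methyl group, is triply bonded to C7, bearing a hydrogen atom. The right-hand side of each reaction is one neutral molecule with a ring of five atoms: O1, N3, C2, C5 and C7. Two bonds stand there that the left-hand side lacks: C2-C5 and O1-C7. The triple bonds C2-N3 and C5-C7 are gone, and each of these atom pairs is joined by a ring double bond on the right-hand side. The formal charges on N3 and O1 are gone as well. The changed group stands on C2 on both sides, directly on an atom whose bonds change; on the right-hand side, C2 lies in the ring between N3 and C5. The nitro group and the fluorine atom lie further off, on the phenyl ring.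

The reaction energies compared are electronic ones, for the gas phase; the structures of reactants and products were optimised once, at B3LYP-D3(BJ)/def2-SVP, and both levels use them; both reaction energies are defined alike: the difference between the separate, relaxed molecules of the two sides, with the left-hand side subtracted; lower means more negative or less positive, and a lower member is named only where the two differ by more than 1.0 kcal/mol.

The reaction energies at B3LYP-D3(BJ)/def2-SVP are -80.1 kcal/mol (the 3-nitrophenyl member) and -78.0 kcal/mol (the 4-fluorophenyl member); the two differ by 2.1 kcal/mol, with the 3-nitrophenyl member the lower.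

The 3-nitrophenyl member's reaction energy at B3LYP-D3(BJ)/def2-TZVP amounts to -73.9 kcal/mol, the 4-fluorophenyl member's to -72.1 kcal/mol; the difference comes to 1.8 kcal/mol, and the lower value belongs to the 3-nitrophenyl member.

Run the 4-fluorophenyl member's reaction forwards and the 3-nitrophenyl member's backwards, on paper: the energy of that exchange is the 4-fluorophenyl member's reaction energy less the 3-nitrophenyl member's.

On going from B3LYP-D3(BJ)/def2-SVP to B3LYP-D3(BJ)/def2-TZVP the reaction energy of the 3-nitrophenyl member shifts by +6.2 kcal/mol, the one of the 4-fluorophenyl member by +5.9 kcal/mol; the difference reads +2.1 kcal/mol at B3LYP-D3(BJ)/def2-SVP and +1.8 kcal/mol at B3LYP-D3(BJ)/def2-TZVP and so changes by 0.3 kcal/mol.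

From 82 reactions of this class 101 pairs were formed and counted: 0.4 kcal/mol is the median size of a difference's change, 6.1 kcal/mol that of a reaction energy's shift; in eight pairs out of ten the change is 0.8 kcal/mol or less; a lower member is named at B3LYP-D3(BJ)/def2-SVP in 61 pairs; at B3LYP-D3(BJ)/def2-TZVP that member stays lower in 54, gives way in none, and the call is too close in 7; this pair was itself counted.

If the pair is a new one of this class, the difference at B3LYP-D3(BJ)/def2-TZVP can be put equal to the one at B3LYP-D3(BJ)/def2-SVP, a rule that is off by 0.8 kcal/mol or less eight times out of ten; in 54 of the 61 ranked pairs the lower member stays the same; for a single reaction energy the median shift is 6.1 kcal/mol, two times the difference's 0.4 kcal/mol or more; the accuracy of either level is not what these counts test.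

In this pair the difference changes by 0.3 kcal/mol, within the rule's 0.8 kcal/mol; the 3-nitrophenyl member stays the lower member, at B3LYP-D3(BJ)/def2-SVP and at B3LYP-D3(BJ)/def2-TZVP.

How often such an estimate holds was counted on some computed cases of the class; for further cases it may hold less often.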